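`O=[C:8]1[CH:2]=[C:9](c2ccccc2)[C@H:7]1c1cccnc1`

The starting material is a cyclobutenone: a four-membered ring holding one ketone and one carbon-carbon double bond. The ketone carbon C8 has two ring neighbours, C2 and C7. C2 bears a hydrogen and is doubly bonded to C9, and C9 carries the phenyl group. C7 is the saturated ring carbon: it bears a hydrogen and a pyridine ring, joined through a carbon two bonds away from the pyridine nitrogen, and it is the molecule's stereocentre. So the two aryl groups stand on neighbouring ring carbons, C9 and C7, and the ketone stands next to the carbon with the pyridine ring.

The reaction as drawn is `O=[C:8]1[CH:2]=[C:9](c2ccccc2)[C@H:7]1c1cccnc1>>O=[C:8]=[CH:2]/[C:9](c1ccccc1)=[CH:7]/c1cccnc1`. Compare the two sides atom by atom. C8-C7 breaks, so the ring is gone in the product, and nothing new is attached: reactant and product are isomers. C8 keeps its oxygen while C8-C2 rises to a double bond, which leaves C8 with two double bonds as the centre of a ketene. C2-C9 drops to a single bond and C9-C7 rises to a double bond. The ring double bond of the starting material has thus moved one position along the chain, and the phenyl group and the pyridine ring end up on the two carbons of a new alkene. C7 is no longer a stereocentre in the product: it carries a double bond. The bond changes all lie along the chain C7, C9, C2, C8.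

What does it cost to break C8-C7? No structure was relaxed in a solvent: each number there rests on single points at the gas-phase geometries and is set against the gas phase; energies are electronic, at B3LYP-D3(BJ)/def2-SVP, the barrier counted from the minimum at the reactant end of the path; 0.5 kcal/mol or less counts as about the same. The calculation assigns this ring opening a barrier of 20.0 kcal/mol in the gas phase. The product end of that path is the ketene `O=[C:8]=[CH:2]/[C:9](=[CH:7]/c1cccnc1)c1ccccc1`, an open chain with C8 next to its terminal oxygen. In the conductor-like model acetonitrile raises the barrier by 2.0 kcal/mol and toluene raises it by 1.1 kcal/mol. In SMD acetonitrile raises the barrier by 2.3 kcal/mol and toluene raises it by 1.4 kcal/mol. The conductor-like model and SMD lie within 0.5 kcal/mol of each other in the barrier, for each solvent. The phenyl group and the pyridine ring keep all their own ring bonds in both structures as drawn. Charges are IAO charges. The labelled atoms are the ring carbons C8, C2, C9 and C7 of the drawn ketone, where C8-C7 breaks, C8-C2 rises to a double bond, C9-C7 rises to a double bond and C2-C9 drops to a single bond. Signs aside, the labelled atoms bear 0.18 e more charge at the transition state than at the reactant end of the path. In every 100 steps computed alike whose labelled atoms bear over 0.10 e more charge, signs aside, at the transition state, acetonitrile in the conductor-like model lowers the barrier in 62, raises it in 17 and leaves it about the same in 21: this step belongs to the 17 with the higher barrier; in SMD acetonitrile raises this step's barrier.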